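In `CO[C:6]1=[C:5]([Si](C)(C)C)[CH2:7][O:9][C:1](=O)[CH2:3]1>>CO[C:6]([C:5]([Si](C)(C)C)=[CH2:7])=[CH2:3].O=[C:1]=[O:9]`, a methoxy group sits on C6 and a trimethylsilyl group on its ring neighbour C5, while the carbonyl carbon C1 sits next to the ring oxygen O9. The step drawn here, read from left to right, is a retro-hetero-Diels-Alder loss of carbon dioxide from a 3,6-dihydro-2-pyranone to a diene. The reactant is a six-membered ring with five carbons and one oxygen, and its ester group forms part of that ring. Starting at C6, the ring runs over the double bond C6-C5 to C5, over C5-C7 to the methylene carbon C7, over C7-O9 to O9, over O9-C1 to C1, over C3-C1 to the methylene carbon C3, and over C3-C6 back to C6. Each of C3 and C7 carries two hydrogens and no other group. Two ring bonds break, C3-C1 and C7-O9, and the ring opens into two molecules. C3-C6 rises to a double bond. C5-C7 rises to a double bond. O9-C1 rises to a double bond. C6-C5 drops to a single bond. One product is an open-chain diene of four carbons in a row, with C3 and C7 as its methylene ends and C6 and C5 as its inner carbons. The other product is carbon dioxide: C1 is its carbon, and its two oxygens are O9 and the former carbonyl oxygen. The two levels differ in how the energy is computed, not in the structures: the geometries are those of B3LYP-D3(BJ)/def2-SVP; the comparison is of electronic energies in the gas phase; a reaction energy is the difference between the separate, relaxed molecules of the two sides. For this step the calculation gives a reaction energy of -1.3 kcal/mol at B3LYP/def2-SVP and of 2.8 kcal/mol at B3LYP-D3(BJ)/def2-SVP, a shift of +4.1 kcal/mol; the two levels give the reaction energy opposite signs. Over 492 counted steps of this class, the shift has its median at +4.3 kcal/mol; +3.6 kcal/mol to +5.9 kcal/mol holds eight of ten; this step is among those counted and lies inside that span. With a further step of this class in hand, the reaction energy at B3LYP-D3(BJ)/def2-SVP is estimated as the one at B3LYP/def2-SVP plus 4.3 kcal/mol, give or take 1.6 kcal/mol (how far that span reaches from its median); what the margin covers is the shift's spread among the counted steps, not the error of either level. This step by the rule: -1.3 kcal/mol plus 4.3 kcal/mol comes to 3.0 kcal/mol; the calculation at B3LYP-D3(BJ)/def2-SVP has 2.8 kcal/mol; the difference, 0.2 kcal/mol, is inside the margin.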